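Note to self, the step as drawn: `CCC(=O)[C@H:5]([CH:8]=[CH2:6])[N+:9](C)(C)[O-:2]>>CCC(=O)/[CH:5]=[CH:8]/[CH2:6][O:2][N:9](C)C`. As drawn, from left to right, this step is a [2,3]-Meisenheimer rearrangement of an allylic amine oxide. Groups at the reacting atoms, reactant side: C5 is a stereocentre carrying one hydrogen, the carbonyl carbon of an ethyl ketone, a vinyl group and N9. In that vinyl group C8 is the inner carbon, attached to C5, and C6 is the methylene end. N9 bears two methyl groups and O2, with a formal plus charge on N9 and a formal minus charge on O2. The reactant is an amine oxide, neutral overall, and O2 is bonded to nitrogen alone. The product side carries no formal charges. It is an open-chain enone: the ethyl ketone carbonyl sits on C5, and C5 is a ring-free alkene carbon with one hydrogen, double-bonded to C8. The carbonyl carbon and C6 are drawn trans across that double bond. C6 is now a methylene bonded to C8 and O2, and O2 links it to a neutral dimethylamino nitrogen, N9. The new bond is C6-O2. The bond that is gone is C5-N9. C8-C5 rises to a double bond, and C6-C8 drops to a single bond. One set of geometries, optimised at B3LYP-D3(BJ)/def2-SVP, serves both levels; all energies are electronic energies in the gas phase; by reaction energy is meant the difference between the reactant and the product, each at its lowest located minimum. The reaction energy of this step is -17.9 kcal/mol at B3LYP-D3(BJ)/def2-SVP, -14.3 kcal/mol at ωB97M-V/def2-TZVP: the reaction energy shifts by +3.6 kcal/mol. Among the 91 steps counted for this class, the shift has a median of +3.3 kcal/mol, eight of ten from +1.3 kcal/mol to +4.1 kcal/mol; among those counted, this step lies inside that span. For a further step of this class, add 3.3 kcal/mol to its reaction energy at B3LYP-D3(BJ)/def2-SVP to estimate the one at ωB97M-V/def2-TZVP, with a margin of 2.0 kcal/mol (how far that span reaches from its median); such a margin covers the move from one level to the other and says nothing of the error left at the second; the margin, 2.0 kcal/mol, is more than half of the median's 3.3 kcal/mol: the rule tells which way the reaction energy shifts rather than by how much. Applied to this step, the rule turns -17.9 kcal/mol into -14.6 kcal/mol (plus 3.3 kcal/mol), where ωB97M-V/def2-TZVP gives -14.3 kcal/mol, a gap of 0.3 kcal/mol, inside the margin; the rule aside, 3.6 kcal/mol separates the value at B3LYP-D3(BJ)/def2-SVP from the value at ωB97M-V/def2-TZVP.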